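Notes for later. Start at the reactant end, with the two molecules as drawn on the left of the arrow: `c1ccc([N+:9](=[CH2:1])[O-:6])cc1.C[C:5]#[C:7]c1ncco1>>C[C:5]1=[C:7](c2ncco2)[O:6][N:9](c2ccccc2)[CH2:1]1`. On that side, C1 is the methylene end of the nitrone, double-bonded to N9. N9 carries the phenyl ring and O6, with a formal plus charge on N9 and a formal minus charge on O6. In the alkyne, C5 carries the methyl group, C7 carries the five-membered ring with its nitrogen and oxygen, and C5-C7 is drawn as a triple bond.

On the right of the arrow, two bonds form: C1-C5 and O6-C7. The methylene carbon ends up joined to the methyl-bearing alkyne carbon, and the nitrone oxygen to the ring-bearing one. C1-N9 drops to a single bond, C5-C7 is drawn double, and the formal charges are gone. The product as drawn holds a new five-membered ring made of N9, C1, C5, C7 and O6, with the phenyl ring on N9, the methyl group on C5 and the other ring on C7.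

The step drawn here, read from left to right, is a 1,3-dipolar cycloaddition of a nitrone to an alkyne.

Open for now: the place and height of the transition state, and the order in which the two new bonds change. Two conventions for the numbers. Unless the sentence names something else, read every energy as electronic energy at B3LYP-D3(BJ)/def2-SVP in the gas phase and every barrier as measured from the complex of the two partners. By bond order is meant the Wiberg bond order in the IAO basis, by charge the IAO charge.

Now the atom pairs of the new bonds, C1 with C5 and O6 with C7. 25% of the way along the stretch of the path in which the bonds change, the electronic energy at B3LYP-D3(BJ)/def2-SVP in the gas phase lies 12.4 kcal/mol above the complex of the two partners; C1-C5 measures 2.29 Å (bond order 0.22), O6-C7 measures 2.38 Å (0.14).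

Where does the transition state lie? The transition state lies at 36% of the stretch of the path in which the bonds change. How high is it? The climb comes out as a barrier of 13.5 kcal/mol at B3LYP-D3(BJ)/def2-SVP in the gas phase, in electronic energy, above the complex of the two partners. Beside it stands a barrier of 17.2 kcal/mol at ωB97M-V/def2-TZVP//B3LYP-D3(BJ)/def2-SVP in the gas phase, in electronic energy, above the complex of the two partners.

Which of the two new bonds, C1-C5 or O6-C7, has come further at that saddle point? At the transition state, C1-C5 is further along than O6-C7. And how far have the two come there on average? At the transition state the two forming bonds stand, on average, at 30% of their change in bond order; under 40% counts as early and over 60% as late, so it is early; the per cent of the stretch measures something else, the place on the way.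

Along the whole stretch, do C1-C5 and O6-C7 change together or one after the other? Along the path O6-C7 lags behind C1-C5. Where on the stretch does each of the two reach the middle of its change? C1-C5 has made half of its change by 42% of the stretch of the path in which the bonds change, and O6-C7 has made half of its change by 65% of that stretch. The path runs in one stage.

Now C1-C5 and O6-C7 once more, past the top of the climb. 97% of the way along the stretch of the path in which the bonds change, the electronic energy at B3LYP-D3(BJ)/def2-SVP in the gas phase lies 26.6 kcal/mol below the complex of the two partners; C1-C5 measures 1.54 Å (bond order 0.97), O6-C7 measures 1.49 Å (0.92). At 97% of that stretch the path is not yet at its end: the energy there lies 16.9 kcal/mol above the minimum at the product end of the path. The calculation gives a reaction energy of -43.5 kcal/mol at B3LYP-D3(BJ)/def2-SVP in the gas phase, in electronic energy, between the minima at the two ends of the path.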